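How do I read this step from its structures, atom by atom, and what barrier goes with it?

Begin with the groups on the reacting atoms, as the step is drawn: `[F:9][C:7][F:3].CC(C)(c1cccc(Cl)c1)[C:1]#[CH:4]>>CC(C)(c1cccc(Cl)c1)[C:1]1=[CH:4][C@@:7]1([F:9])[F:3]`. The step drawn here, read from left to right, is an addition of a singlet carbene to an alkyne (a cyclopropene forms).

The carbene `[F:9][C:7][F:3]` is a single carbon, C7, bonded to two fluorines, F9 and F3, and to nothing else. The alkyne `[CH:4]#[C:1]C(C)(C)c1cccc(Cl)c1` has a terminal triple bond between C4 and C1. C4 is the end of the chain and carries one hydrogen. C1 carries no hydrogen; its substituent is a carbon with two methyl groups and a phenyl ring, and that ring has a chlorine meta to the point of attachment. The two alkyne carbons are therefore different, and each of them receives a new bond. In the product `CC(C)([C:1]1=[CH:4][C:7]1([F:9])[F:3])c1cccc(Cl)c1`, C7 is joined to both of them: C7-C4 forms and C7-C1 forms, in the same step. C4-C1 is drawn as a triple bond in the alkyne and as a double bond in the product. C1, C4 and C7 make up a three-membered ring, with the double bond between C1 and C4 and with C7 as the saturated ring carbon bearing both fluorines. C7 has two drawn bonds in the carbene and four in the product. Neither reactant carries a formal charge.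

Each barrier stands above the separated molecules; one level serves throughout, B3LYP-D3(BJ)/def2-SVP, and the energies are electronic; no structure was relaxed in a solvent model: each such model acts on the gas-phase geometries as they are. This step has a barrier of 5.7 kcal/mol in the gas phase and one of 6.4 kcal/mol in a conductor-like polarizable continuum model of toluene, a shift of +0.7 kcal/mol with the change of medium. With 101 steps of this class counted, a median shift of +0.7 kcal/mol is found, and a span of +0.5 kcal/mol to +1.0 kcal/mol for eight of ten; this step is one of the counted; it lies within that span. Where a further step of this class comes in, its barrier in the gas phase plus 0.7 kcal/mol stands for the one in the conductor-like model of toluene; the margin on that is 0.3 kcal/mol (so far does the span reach from its median); the margin is as wide as the shift scatters in the class and says nothing of a model's accuracy. Put to this step, the rule gives 5.7 kcal/mol plus 0.7 kcal/mol, or 6.4 kcal/mol: to the tenth the barrier computed in the conductor-like model of toluene; the barrier in the gas phase, left as it is, lies 0.7 kcal/mol from the value computed in the conductor-like model of toluene.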